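The forecaster could see the drawn structures, the bonds that change, the level and the medium; it could see no number of the calculation. The step as drawn: `[O:4]([CH2:6][CH:3]=[CH2:8])[c:7]1[cH:2][cH:9][c:5](cc1F)[C@H]1[C@H]2C(C)=CC[C@](C(C)(O1)C)(O)C2>>C1C[C@]2(C(C)(O[C@H]([C@@H](C=1C)C2)[C:5]1=[CH:9][C@@H:2]([C:7](=[O:4])C(=C1)F)[CH2:8][CH:3]=[CH2:6])C)O`. The step is a Claisen rearrangement of an allyl aryl ether.

What can be read off the drawing? In the reactant O4 joins C7 of the fluorinated benzene ring to the allyl chain through C6, and C3 and C8 carry the double bond of that chain. Between the two drawings C8-C2 forms and C6-O4 breaks, while O4-C7 and C3-C6 each rise to a double bond and C8-C3 becomes single. In the product C2 bears a hydrogen and the allyl chain, and the benzene ring is gone. What the drawing leaves open is the cost of the step and the shape of its saddle point.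

The forecaster reasoned that the main cost would be the loss of the benzene ring. It expected the new carbonyl group to repay only part of that cost. It judged that the fluorine and the bicyclic ether substituent should have small effects on the barrier. The forecaster concluded that the barrier should come mainly from the unpaid cost. The transition state was thought to be dominated by bond breaking. The forecaster expected C6-O4 to be strongly stretched there. It reasoned that the ring would resist losing its benzene character, so that C8-C2 should stay the longer of the two.

What has to be known before any energy can be weighed? The conditions. Values are gas-phase electronic energy, counted from the reactant-side minimum, unless said otherwise. Energies and geometries stem from a neural network potential named OrbMol v2.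

What does the step cost overall? The step carries a 9.2 kcal/mol reaction energy, from start to end of the path. And how high is the saddle point? The computed step faces a 36.2 kcal/mol barrier. The blind guess of 37.0 kcal/mol for the barrier was 0.8 kcal/mol too high. The path started from a single starting conformer.

The next thing to know is the state of the bonds at the transition state. GFN2-xTB yielded the bond orders, of Wiberg's kind. The two bonds that form and break carry a bond order of 0.36 for C8-C2 at the saddle point and a bond order of 0.33 for C6-O4. What of the bonds that change in order alone? The ring carries a bond order of 1.20 for C7-C2, a bond order of 1.25 for C2-C9 and a bond order of 1.57 for C9-C5. The bond to the oxygen carries a bond order of 1.44 for O4-C7. The allyl chain carries a bond order of 1.45 for C8-C3 and a bond order of 1.48 for C3-C6.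

Orders are one measure; what of the distances themselves? Two reference values come in here: a C6-O4 distance of 1.44 Å in the path's first minimum and a C8-C2 distance of 1.56 Å at the product end of the path. The forming bond stands at a C8-C2 distance of 2.14 Å in the transition state. The guess of 2.35 Å for C8-C2 turned out 0.21 Å too long. For the breaking bond, the optimised structure has C6-O4 measuring 2.05 Å at the saddle. The guess of 2.15 Å for C6-O4 lay 0.10 Å too long. The potential was built to copy ωB97M-V with def2-TZVPD. To match DFT on like steps, the energy of the saddle point was lowered by three tenths of a kcal/mol.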